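`Cl[C:2]([CH:7]=[CH2:9])=[CH2:1].C/[CH:6]=[CH:4]/[N+](=O)[O-]`

In both reactions the diene is `C=CC(=C)Cl`, written with labels as `Cl[C:2]([CH:7]=[CH2:9])=[CH2:1]`. Its chlorine sits on C2, an inner carbon of the diene, and the two methylene ends are C1 and C9. The alkene partner carries a methyl group on C6 and a second group on C4, the two lying trans across the double bond. In the nitro member the partner is `C/[CH:6]=[CH:4]/[N+](=O)[O-]`, in the cyano member `C/[CH:6]=[CH:4]/C#N`. The varied group thus stands directly on C4, an atom that receives a new bond, and one atom away from C6. As drawn, C9-C4 forms and C1-C6 forms, which closes a cyclohexene ring; C7-C2 rises to a double bond, while C9-C7, C2-C1 and C4-C6 each drop to a single bond. The whole change for the nitro member is `Cl[C:2]([CH:7]=[CH2:9])=[CH2:1].C/[CH:6]=[CH:4]/[N+](=O)[O-]>>C[C@H:6]1[CH2:1][C:2](Cl)=[CH:7][CH2:9][C@@H:4]1[N+](=O)[O-]`.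

From the structures alone, the forecaster reasoned that the chlorine perturbs the diene only mildly and that the outcome should depend on how strongly the group on C4 pulls electron density out of the alkene. The forecaster judged the nitro group to be the stronger of the two in this respect, with two oxygens that could take up negative charge developing at C4. The methyl group on C6 was expected to cost the same in both members. The forecaster therefore expected the nitro member to have the lower barrier, by a clear but not huge gap.

A convention for the energies comes before any of them: unless something else is named, an energy here is an electronic energy at ωB97M-V/def2-TZVP on geometries from B3LYP-D3(BJ)/def2-SVP in the gas phase, and a barrier is counted from the separated molecules. On the order of the two barriers, the blind forecast that the nitro member would have the lower barrier holds: the barrier in electronic energy above the separated molecules at ωB97M-V/def2-TZVP//B3LYP-D3(BJ)/def2-SVP in the gas phase for the cyano member, 22.0 kcal/mol, is higher than that for the nitro member, 18.1 kcal/mol. From one member to the other, the barrier in electronic energy above the separated molecules at ωB97M-V/def2-TZVP//B3LYP-D3(BJ)/def2-SVP in the gas phase of the cyano member lies 3.9 kcal/mol above that of the nitro member. The blind forecast of 3.0 kcal/mol for the gap by which the nitro member would lie below the other, both barriers taken in electronic energy above the separated molecules at ωB97M-V/def2-TZVP//B3LYP-D3(BJ)/def2-SVP in the gas phase, came out 0.9 kcal/mol too small, which counts as a hit.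

The group that changes stands on C4, and the bond to ask about next is C9-C4, beside its companion C1-C6. In the optimised saddle point, where the reacting atoms form a ring of six atoms in an endo arrangement, C9-C4 at the transition state of the nitro member, 2.40 Å, is longer than C1-C6, 2.14 Å. With the other group on C4, C1-C6 at the transition state of the cyano member, 2.14 Å, is shorter than C9-C4, 2.39 Å. For what follows on bond orders, the bond orders are of Wiberg's kind, in the IAO basis, at B3LYP-D3(BJ)/def2-SVP. By that measure C1-C6 is further along than C9-C4 at the transition state of the nitro member, and the transition state is early in both members. Set side by side, the two members are about the same in the C9-C4 distance, the C1-C6 distance, the share of its change in bond order that C9-C4 has made and the share of its change in bond order that C1-C6 has made, all at the transition state. As for where the step ends, the reaction energy in electronic energy between the separate, relaxed molecules of the two sides at ωB97M-V/def2-TZVP//B3LYP-D3(BJ)/def2-SVP in the gas phase for the cyano member, -46.8 kcal/mol, is higher than that for the nitro member, -49.9 kcal/mol. At the level of the geometries themselves, the barrier in electronic energy above the separated molecules at B3LYP-D3(BJ)/def2-SVP in the gas phase for the cyano member, 15.9 kcal/mol, is higher than that for the nitro member, 11.4 kcal/mol.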